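`C#C/N=[CH:4]\[C:7](=O)[NH2:5]`

Which bonds have to be made and broken among C4, N5, C7 and H5? Take the reaction as drawn: `C#C/N=[CH:4]\[C:7](=O)[NH2:5]>>O=[C:7]=[NH:5].C#CN=[CH2:4]`. Its class: steps of two public data sets, computed anew, in which bonds between the same elements form, break and change their order in the same pattern.

What is the starting molecule? The reactant `C#C/N=[CH:4]\[C:7]([NH2:5])=O` is a primary amide: C7 carries a doubly bonded oxygen and the amide nitrogen N5, and N5 bears two hydrogens, one of them H5. What stands on the other side of C7? There you find C4, an imine carbon with one hydrogen of its own and a double bond to the imine nitrogen. That nitrogen carries an ethynyl group, a carbon-carbon triple bond with a terminal hydrogen. The single bond C7-C4 is all that links the amide part to the imine part.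

Now, what has to happen to these atoms? C7-C4 breaks, and the molecule comes apart into two fragments. N5-H5 breaks as well, and C4-H5 forms. C7-N5 rises to a double bond. Where does H5 go, then? It passes from N5 to C4, two atoms that both stand on C7 in the reactant. At the saddle point the reacting atoms form a ring of four atoms: C4, C7, N5 and H5. And which parts stay as drawn? The oxygen on C7, the imine double bond and the ethynyl group all do.

What do you get? One product is `[NH:5]=[C:7]=O`, isocyanic acid, with two double bonds at C7 and a single hydrogen left on N5. The other is the imine `C#CN=[CH2:4]`, whose C4 now bears two hydrogens.

Geometries from B3LYP-D3(BJ)/def2-SVP; on them electronic energies in the gas phase, barriers from the minimum at the reactant end of the path. Between B3LYP/def2-SVP and B3LYP-D3(BJ)/def2-SVP this step's barrier moves by +0.6 kcal/mol: from 81.3 kcal/mol to 81.9 kcal/mol. Of its class 175 steps are computed alike: for them that move has a median of 0.0 kcal/mol, and eight of ten lie between -0.5 kcal/mol and +0.6 kcal/mol: this step lies at the upper edge of that span. The class's median move, 0.0 kcal/mol, is small: what counts on a next step of this class computed alike is the allowance: the barrier at B3LYP/def2-SVP with the median added came within 0.6 kcal/mol of the barrier at B3LYP-D3(BJ)/def2-SVP in eight of ten or more of these steps. On this step itself 81.3 kcal/mol with the median added gives 81.3 kcal/mol, 0.6 kcal/mol from the 81.9 kcal/mol at B3LYP-D3(BJ)/def2-SVP: within that allowance; taken as it is, the barrier at B3LYP/def2-SVP misses that at B3LYP-D3(BJ)/def2-SVP by 0.6 kcal/mol; this step is itself among the 175 steps counted.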